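`c1coc([C@H:8]2[C@H:3]3[CH:2]=[CH:4][C@H:10]([CH:7]=[CH:9]3)[CH2:11]2)n1>>[cH:4]1[cH:2][cH:3][cH:9][cH:7][cH:10]1.c1coc([CH:8]=[CH2:11])n1`

`c1coc([C@H:8]2[C@H:3]3[CH:2]=[CH:4][C@H:10]([CH:7]=[CH:9]3)[CH2:11]2)c1>>[cH:4]1[cH:2][cH:3][cH:9][cH:7][cH:10]1.c1coc([CH:8]=[CH2:11])c1`

The two reactions shown share their class: either one, taken from left to right as drawn, is a retro-Diels-Alder loss of an alkene from a bicyclooctadiene to an arene.

The single change between the two structures: the five-membered ring on C8 is bonded through a carbon flanked by the ring oxygen and one further ring atom, and that atom is a nitrogen in the oxazol-2-yl member and a carbon carrying hydrogen in the 2-furyl member. Each left-hand side is one molecule, a bicycle with bridgeheads C3 and C10, joined by three two-carbon bridges: C2-C4, C7-C9 and C8-C11. Each right-hand side is two separate molecules: benzene, with C4, C2, C3, C9, C7 and C10 as its ring, and an alkene carrying the five-membered ring on C8. Two bonds break in both members: C3-C8 and C10-C11. C11-C8, single on the left, rises to a double bond. C3-C2, C3-C9, C4-C10 and C10-C7 gain double-bond character in the benzene ring. C2-C4 and C7-C9, drawn double on the left, are benzene ring bonds on the right. The changed group sits directly on a reacting atom on both sides: C8 is an end of the breaking bond C3-C8 on the left and an end of the double bond to C11 on the right. The differing ring atom stands two bonds from C8.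

Neither the kind of energy nor the level changes: each number is an electronic reaction energy at B3LYP-D3(BJ)/def2-SVP; reaction energies are ranked with their signs, the more negative being the lower, and not ranked at 1.0 kcal/mol or less apart; the same structures, those optimised in the gas phase, are used in both media; one definition serves both members: right-hand side less left-hand side, taken between the separate, relaxed molecules of the two sides.

For the reaction energy in the gas phase the calculation returns -8.1 kcal/mol for the oxazol-2-yl member and -10.2 kcal/mol for the 2-furyl member, so that the 2-furyl member lies 2.1 kcal/mol lower.

Taken in a conductor-like polarizable continuum model of acetonitrile, the reaction energy is -9.4 kcal/mol in the oxazol-2-yl member's case and -11.5 kcal/mol in the 2-furyl member's; the difference comes to 2.1 kcal/mol, and the lower value belongs to the 2-furyl member.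

The 2-furyl member's reaction energy less the oxazol-2-yl member's equals the energy of an exchange on paper, in which the 2-furyl member's reaction runs forwards and the oxazol-2-yl member's backwards.

On going from the gas phase to the conductor-like model of acetonitrile the reaction energy of the oxazol-2-yl member shifts by -1.3 kcal/mol, the one of the 2-furyl member by -1.3 kcal/mol: the difference stays at -2.1 kcal/mol, the same to the tenth.

Within the class (62 counted pairs from 62 reactions), the median shift of a reaction energy is 1.3 kcal/mol in size, the median change of a difference 0.2 kcal/mol; eight in ten differences change by 0.5 kcal/mol or less; for the 26 pairs that can be ranked in the gas phase, the ranking in the conductor-like model of acetonitrile is the same in 22, reversed in none and too close to call in 4; that count includes this pair.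

Given a further pair from this class, the difference in the gas phase serves as the estimate in the conductor-like model of acetonitrile, to within 0.5 kcal/mol eight times out of ten; of the 26 ranked pairs the ranking survives in 22; the 0.2 kcal/mol of a difference compares with 1.3 kcal/mol for a reaction energy on its own: at least double; agreement between the two settings is counted; the accuracy of the continuum model is a separate matter.

In this pair the difference is the same to the tenth at both settings, within the rule's 0.5 kcal/mol; the 2-furyl member stays the lower member, in the gas phase and in the conductor-like model of acetonitrile.

How often such an estimate holds was counted on some computed cases of the class; for further cases it may hold less often.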